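`C[C:6]1=[C:5](c2ncco2)[CH2:3][C:9](=[O:4])[CH2:8]1>>C[C:6]([C:5](c1ncco1)=[CH2:3])=[CH2:8].[C-:9]#[O+:4]`

`C[C:6]1=[C:5](C(F)(F)F)[CH2:3][C:9](=[O:4])[CH2:8]1>>C[C:6]([C:5](C(F)(F)F)=[CH2:3])=[CH2:8].[C-:9]#[O+:4]`

The pair shown is made of two reactions of a single class: each time, from left to right as drawn, a cheletropic loss of carbon monoxide from a cyclic ketone to a diene.

The single change between the two structures is the group on C5: an oxazol-2-yl ring in the oxazol-2-yl member, a trifluoromethyl group in the trifluoromethyl member. The left-hand side of each reaction holds one molecule, a five-membered cyclic ketone in which the carbonyl carbon C9 bears O4 and is bonded to the methylene carbons C3 and C8, with the ring double bond between C5 and C6. The right-hand side holds two molecules: an open-chain diene and carbon monoxide, which consists of C9 and O4. In both members, C3-C9 and C8-C9 are gone. C3-C5 rises to a double bond, and C6-C8 rises to a double bond; C3 and C8 are now the methylene ends of the diene. C5-C6 drops to a single bond, and C9-O4 rises to a triple bond. On each side the changed group sits directly on C5, an atom whose bonds change. C5 is the neighbour of C3, and on the left-hand side two bonds separate C5 from C9. On the right-hand side C5 is an inner carbon of the diene.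

Either member's reaction energy is a difference between the separate, relaxed molecules of the two sides: right-hand side less left-hand side; neither the kind of energy nor the level changes: each number is an electronic reaction energy at B3LYP-D3(BJ)/def2-SVP; in the solvent model no structure is relaxed again: reactants and products stand as optimised in the gas phase; two reaction energies within 1.0 kcal/mol of each other are too close to call; otherwise the more negative one is named as the lower.

In the gas phase, 35.8 kcal/mol is computed as the reaction energy of the oxazol-2-yl member, 32.1 kcal/mol as that of the trifluoromethyl member, so that the trifluoromethyl member lies 3.7 kcal/mol lower.

The oxazol-2-yl member's reaction energy in a conductor-like polarizable continuum model of acetonitrile amounts to 38.3 kcal/mol, the trifluoromethyl member's to 34.7 kcal/mol; the two differ by 3.6 kcal/mol, with the trifluoromethyl member the lower.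

Run the trifluoromethyl member's reaction forwards and the oxazol-2-yl member's backwards, on paper: the energy of that exchange is the trifluoromethyl member's reaction energy less the oxazol-2-yl member's.

Putting the conductor-like model of acetonitrile in place of the gas phase shifts the oxazol-2-yl member's reaction energy by +2.5 kcal/mol and the trifluoromethyl member's by +2.6 kcal/mol; the difference was -3.7 kcal/mol and becomes -3.6 kcal/mol: a change of 0.1 kcal/mol.

The count for this class covers 320 pairs built from 264 reactions: this change of medium shifts a reaction energy by 2.3 kcal/mol and the difference within a pair by 0.4 kcal/mol, median sizes; in eight pairs out of ten the difference changes by at most 0.9 kcal/mol; a lower member is named in the gas phase in 192 pairs; in the conductor-like model of acetonitrile that member stays lower in 175, gives way in none, and the call is too close in 17; this pair was itself counted for the class.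

In the case of one more pair from this class, carry the difference in the gas phase over unchanged; eight times out of ten the difference in the conductor-like model of acetonitrile lies within 0.9 kcal/mol of that; of the 192 ranked pairs the ranking survives in 175; single reaction energies are shifted at least twice as much, 2.3 kcal/mol against 0.4 kcal/mol in the median; the accuracy of the continuum model is not what these counts test.

This pair's own difference changes by 0.1 kcal/mol between the two settings, within the rule's 0.9 kcal/mol; and the trifluoromethyl member keeps the lower reaction energy from the gas phase to the conductor-like model of acetonitrile.

How often such an estimate holds was counted on some computed cases of the class; for further cases it may hold less often.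

B3LYP-D3(BJ)/def2-SVP puts the gas-phase reaction energies too high: on the same geometries ωB97M-V/def2-TZVP gives +29.1 kcal/mol for the oxazol-2-yl member and +26.4 kcal/mol for the trifluoromethyl member.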